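How high is the barrier of the step `C[SiH:5](C)[CH2:8]/[CH:9]=[CH:6]/c1cccc(F)c1>>C[SiH:5](C)[C@H:6](c1cccc(F)c1)[CH:9]=[CH2:8]`, when one saddle point can be quoted as several numbers?

In the reactant, Si5 carries two methyl groups and one hydrogen and is bonded to the methylene carbon C8. C8 is bonded to C9, and C9 is joined by a double bond to C6, which carries a phenyl ring with a fluorine meta to the point of attachment. In the product, Si5 is bonded to C6, which still bears the ring, and C9 and C8 make up a vinyl group. Si5-C6 forms, Si5-C8 breaks, C8-C9 rises to a double bond and C9-C6 drops to a single bond. As drawn, from left to right, this step is a 1,3-silyl shift of an allylsilane.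

How high does the saddle point lie above the reactant? How far does that height move with the kind of energy, and with the point from which it is counted?

Barriers are counted from the reactant at its lowest located minimum; unless something else is named they are given in electronic energy, in the gas phase, at ωB97M-V/def2-TZVP//B3LYP-D3(BJ)/def2-SVP. For this step the calculation finds a 47.6 kcal/mol barrier in electronic energy above the reactant at its lowest located minimum at ωB97M-V/def2-TZVP//B3LYP-D3(BJ)/def2-SVP in the gas phase. The next kind of energy brings in the zero-point term, and here the step has a 46.4 kcal/mol barrier in electronic energy with zero-point energy above the reactant at its lowest located minimum at ωB97M-V/def2-TZVP//B3LYP-D3(BJ)/def2-SVP in the gas phase. Enthalpy comes next, with a 46.0 kcal/mol barrier in enthalpy above the reactant at its lowest located minimum at ωB97M-V/def2-TZVP//B3LYP-D3(BJ)/def2-SVP in the gas phase. For free energy, the harmonic treatment brings a 47.9 kcal/mol barrier in free energy (harmonic, 1 atm) above the reactant at its lowest located minimum at ωB97M-V/def2-TZVP//B3LYP-D3(BJ)/def2-SVP in the gas phase. With the low modes treated after Grimme, the step shows a 47.3 kcal/mol barrier in free energy (low modes after Grimme, 1 atm) above the reactant at its lowest located minimum at ωB97M-V/def2-TZVP//B3LYP-D3(BJ)/def2-SVP in the gas phase.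

The standard state of a free energy names the pressure or concentration at which every species is taken to stand, and for a dissolved species that is a fixed concentration. On the concentration basis, the harmonic treatment brings a 47.9 kcal/mol barrier in free energy (harmonic, 1 M) above the reactant at its lowest located minimum at ωB97M-V/def2-TZVP//B3LYP-D3(BJ)/def2-SVP in the gas phase. The Grimme treatment on the same basis brings a 47.3 kcal/mol barrier in free energy (low modes after Grimme, 1 M) above the reactant at its lowest located minimum at ωB97M-V/def2-TZVP//B3LYP-D3(BJ)/def2-SVP in the gas phase.

From where is the barrier counted? The step has one reactant, so the count involves no separated partners. Beside the barriers so far, the same saddle point has a 47.3 kcal/mol barrier in electronic energy above the minimum at the reactant end of the path at ωB97M-V/def2-TZVP//B3LYP-D3(BJ)/def2-SVP in the gas phase.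

Where does the step lead? The step has a reaction energy in electronic energy between the minima at the two ends of the path at B3LYP-D3(BJ)/def2-SVP in the gas phase that comes to 5.4 kcal/mol. The step has a reaction energy in electronic energy between the minima at the two ends of the path at ωB97M-V/def2-TZVP//B3LYP-D3(BJ)/def2-SVP in the gas phase that comes to 3.9 kcal/mol.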